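`C/[N+:5]([CH2-:3])=[CH:2]/C#N.C[C:1]#[C:9]Br`

Start with the two partners as drawn. The ylide `C/[N+:5]([CH2-:3])=[CH:2]/C#N` has a bare methylene end, C3, and a carbon C2 that carries the cyano group, with the methyl-bearing N5 between them. The alkyne has a methyl group on C1 in both reactions. The one thing that changes is the group on C9: bromine in `C[C:1]#[C:9]Br`, a trifluoromethyl group in `C[C:1]#[C:9]C(F)(F)F`. That group sits directly on an atom that takes up a new bond. C3-C9 forms and C2-C1 forms, and the product of the bromo member is the five-membered ring `CC1=C(Br)CN(C)[C@H]1C#N`.

The forecaster reasoned that the ylide would be the electron-giving partner and the alkyne the one that takes up electron density. It reasoned that the barrier should depend on how strongly the group on C9 pulls density out of the triple bond. The trifluoromethyl group was expected to pull strongly by induction and to give nothing back. Bromine was expected to pull more weakly, and its lone pairs should hand some density back to the triple bond. The size of bromine was expected to count for little at a linear alkyne carbon. The forecaster expected the trifluoromethyl member to have the lower barrier, by a moderate margin.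

A word on conventions: what follows is electronic energy at ωB97M-V/def2-TZVP on geometries from B3LYP-D3(BJ)/def2-SVP in the gas phase wherever nothing else is named, with each barrier counted from the complex of the two partners. On which of the two comes out below, the blind forecast that the trifluoromethyl member would have the lower barrier holds: the barrier in electronic energy above the complex of the two partners at ωB97M-V/def2-TZVP//B3LYP-D3(BJ)/def2-SVP in the gas phase for the bromo member, 10.1 kcal/mol, is higher than that for the trifluoromethyl member, 7.2 kcal/mol. The blind forecast of 3.0 kcal/mol for the gap by which the trifluoromethyl member would lie below the other, both barriers taken in electronic energy above the complex of the two partners at ωB97M-V/def2-TZVP//B3LYP-D3(BJ)/def2-SVP in the gas phase, came out 0.1 kcal/mol too large, which counts as a hit. Set side by side, the barrier in electronic energy above the complex of the two partners at ωB97M-V/def2-TZVP//B3LYP-D3(BJ)/def2-SVP in the gas phase of the trifluoromethyl member lies 2.9 kcal/mol below that of the bromo member.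

Now to the two transition states. The transition state is early in both members. The changed group stands on C9, and the bond to ask about at once is C3-C9. For how far a bond has come, bond orders are Wiberg bond orders in the IAO basis, at B3LYP-D3(BJ)/def2-SVP. In the optimised structures the two members are about the same in the C3-C9 distance, the share of its change in bond order that C2-C1 has made and the share of its change in bond order that C3-C9 has made, all at the transition state. Within the bromo member, C3-C9 at the transition state of the bromo member, 2.33 Å, is shorter than C2-C1, 2.69 Å. Within the other, C3-C9 at the transition state of the trifluoromethyl member, 2.32 Å, is shorter than C2-C1, 2.60 Å. That leaves the bond at the methyl-bearing end of the alkyne, where C2-C1 at the transition state of the trifluoromethyl member, 2.60 Å, is shorter than that bond at the transition state of the bromo member, 2.69 Å.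

As for where the step ends, the reaction energy in electronic energy between the minima at the two ends of the path at ωB97M-V/def2-TZVP//B3LYP-D3(BJ)/def2-SVP in the gas phase for the trifluoromethyl member, -71.5 kcal/mol, is higher than that for the bromo member, -76.0 kcal/mol.

And how does the C2-C1 distance go with the barrier in this pair? In this pair the lower barrier in electronic energy above the complex of the two partners at ωB97M-V/def2-TZVP//B3LYP-D3(BJ)/def2-SVP in the gas phase goes with the shorter C2-C1 distance at the transition state.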